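`Fc1ccccc1[C:7]#[N+:5][S-:2].CS[CH:8]=[CH2:4]`

An ortho-fluorophenyl ring sits on C7 of the nitrile sulfide `Fc1ccccc1[C:7]#[N+:5][S-:2]`, and a methylthio group sits on C8 of the alkene `CS[CH:8]=[CH2:4]`, methyl vinyl sulfide. The step as drawn is `Fc1ccccc1[C:7]#[N+:5][S-:2].CS[CH:8]=[CH2:4]>>CS[C@@H:8]1[C:7](c2ccccc2F)=[N:5][S:2][CH2:4]1`. As drawn, from left to right, this step is a 1,3-dipolar cycloaddition of a nitrile sulfide to an alkene. In the nitrile sulfide, C7 is triply bonded to N5, which bears a formal positive charge, and S2 at the end of the chain bears a formal negative charge. In the alkene, C8 holds one hydrogen beside its methylthio group, and C4 is a methylene end with two hydrogens. The product `CS[C@H:8]1[CH2:4][S:2][N:5]=[C:7]1c1ccccc1F` is neutral and contains a five-membered ring of three carbons, one nitrogen and one sulfur. Two bonds form: C7-C8 joins the aryl-bearing carbon to the alkene carbon that carries the methylthio group, and S2-C4 joins the terminal sulfur to the methylene end. C8-C4 drops to a single bond, and C7-N5 is drawn as a double bond on the product side. No drawn bond is lost outright. In the product, C8 bears the methylthio group, one hydrogen, C7 and C4, and its configuration is drawn as defined. One set of geometries, optimised at B3LYP-D3(BJ)/def2-SVP, serves both levels; each reaction energy is taken between the separate, relaxed molecules of the two sides; the comparison is of electronic energies in the gas phase. At M06-2X/def2-TZVP this step's reaction energy is -45.1 kcal/mol; at ωB97M-V/def2-TZVP it is -51.3 kcal/mol: a shift of -6.2 kcal/mol. Over 792 counted steps of this class, the same change of level shifts the reaction energy by -6.0 kcal/mol in the median, by -6.6 kcal/mol to -5.3 kcal/mol in eight of ten; among those counted, this step lies inside that span. On a further step of the class, its reaction energy at M06-2X/def2-TZVP less 6.0 kcal/mol stands for the one at ωB97M-V/def2-TZVP; 0.7 kcal/mol is the margin (how far that span reaches from its median); what the margin covers is the shift's spread among the counted steps, not the error of either level. On this step: -45.1 kcal/mol less 6.0 kcal/mol gives -51.1 kcal/mol, where ωB97M-V/def2-TZVP gives -51.3 kcal/mol; the difference, 0.2 kcal/mol, is inside the margin.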